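In `C/[N:1]=[C:8](\CC#N)[O:7][c:9]1ccccc1>>C[N:1]([C:8](CC#N)=[O:7])[c:9]1ccccc1`, three groups sit at the reacting atoms on the left: a methyl group on N1, a phenyl ring joined to O7 through its ring carbon C9, and a cyanomethyl group on C8. As drawn, from left to right, this step is a Chapman rearrangement. The reactant is an imidate: C8 bears O7 through a single bond and N1 through a double bond. In this molecule N1 has two carbon neighbours, C8 and the methyl carbon, and O7 has two as well, C8 and C9. C9 bears O7, two ring carbons and no hydrogen. The product is an isomer of the reactant, an amide, in which O7 is a carbonyl oxygen bonded to C8 alone and N1 is an amide nitrogen bonded to three carbons: C8, C9 and the methyl carbon. The new bond on the product side is C9-N1, and the bond that is gone is C9-O7. C9 passes from O7 to N1, two atoms that share the neighbour C8. C8-N1 drops to a single bond, and O7-C8 rises to a double bond. Each reaction energy is taken between the reactant and the product, each at its lowest located minimum; electronic energies in the gas phase are used throughout; only the level of the energy changes: the geometries are those of B3LYP-D3(BJ)/def2-SVP. This step's reaction energy is -23.1 kcal/mol at B3LYP-D3(BJ)/def2-SVP and -21.8 kcal/mol at B3LYP-D3(BJ)/def2-TZVP, a shift of +1.3 kcal/mol. Over 151 counted steps of this class, the shift has its median at +1.0 kcal/mol; +0.2 kcal/mol to +1.6 kcal/mol holds eight of ten; among those counted, this step lies inside that span. For a further step of this class, add 1.0 kcal/mol to its reaction energy at B3LYP-D3(BJ)/def2-SVP to estimate the one at B3LYP-D3(BJ)/def2-TZVP, usually to within 0.8 kcal/mol, as far as that span reaches from the median; the margin tells how well the one level can stand in for the other in this class, not how accurate either is. This step by the rule: -23.1 kcal/mol plus 1.0 kcal/mol comes to -22.1 kcal/mol, against -21.8 kcal/mol at B3LYP-D3(BJ)/def2-TZVP; 0.3 kcal/mol apart, inside the margin.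

How often such an estimate holds was counted on some computed cases of the class; for further cases it may hold less often.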